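Question: for the step `O[C:2](O)=[O:3].N[C:9](=O)[CH3:7]>>N[C:9](=O)[O:3][C:2](O)(O)[CH3:7]`, what did a forecast made from the structures alone say about the barrier, about the two forming bonds and about the position of the transition state, and what does the calculation give?

The forecaster could see the two reactants, `O[C:2](O)=[O:3]` and `N[C:9](=O)[CH3:7]`, the one product `N[C:9](=O)[O:3][C:2](O)(O)[CH3:7]`, and the list of bonds that change. It could see no energy, no length and no bond order. What the drawings show is this. In the reactants the methyl carbon C7 is bonded to C9, which also bears an amino group and a carbonyl oxygen. O3 is the doubly bonded oxygen on C2, and C2 also bears two hydroxyl groups. In the product C7-C2 forms and C9-O3 forms, C7-C9 breaks, and C2-O3 drops to a single bond. The four reacting atoms C7, C9, O3 and C2 close a ring of four atoms at the transition state.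

Now the reasoning toward the barrier. The forecaster pictured a single exchange in which the methyl group bridges C9 and C2 through two weak partial bonds. The forecaster reasoned that a methyl group has neither a lone pair nor a pi system to support such a bridging position. It reasoned that the amino group would make C9 a poor partner for the incoming O3, and that the two hydroxyl groups would leave C2 a weak partner for the incoming methyl group. The forecaster thought that no ionic or radical alternative was at hand, so that the whole exchange would have to be paid for at once. A very high barrier was therefore expected.

Then the reasoning toward the geometry. The forecaster judged that the product would lie above the reactants in energy, so that the transition state should look like the product. The forecaster concluded that the transition state would be late, with both forming bonds expected to be fairly short. For the new carbon-carbon contact a value beyond a normal single bond was expected, since the forecaster thought the bridging of a methyl group a slack affair.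

Next, what the calculation gives, with the geometry ahead of the energies. The saddle point shows lengths of 2.25 Å for C7-C2 and 1.53 Å for C9-O3 and 2.08 Å for C7-C9 at the transition state. For the bond orders a definition is needed: by bond order is meant the Wiberg bond order in the IAO basis, by charge the IAO charge, at B3LYP-D3(BJ)/def2-SVP on the data set's geometries. The two new bonds appear as C7-C2 with a bond order of 0.26 at the transition state and C9-O3 with a bond order of 0.69, and the bond to be given up appears as C7-C9 with a bond order of 0.42. On how far each new bond has come: C7-C2 has made 27% of its change in bond order, and C9-O3 has made 65% of its change in bond order. For the other bond of the methyl carbon, C7-C9 has made 57% of its change in bond order. On the average, the three forming and breaking bonds have made 50% of their change in bond order on average. The migrating carbon carries a charge of -0.62 e on C7.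

For the energies the convention comes in here: the level is B3LYP-D3/TZVP in the gas phase and the energies are given in electronic energy, unless something else is named; a barrier is counted from the separate reactants, each as the data set optimised it on its own. The saddle point and the energies, at B3LYP-D3/TZVP, come from the RGD1 data set, which assigned the saddle point to this reaction with a trained classifier and reports no path followed from it at a DFT level; ours, on the data set's geometries, are the bond orders and charges, at B3LYP-D3(BJ)/def2-SVP. The calculation gives a barrier of 72.3 kcal/mol in electronic energy at B3LYP-D3/TZVP in the gas phase (above the separate reactants, each as the data set optimised it on its own). Between the two sides it gives a -12.6 kcal/mol reaction energy in electronic energy at B3LYP-D3/TZVP in the gas phase (between the molecules of the two sides, each as the data set optimised it on its own). At this level, and counted this way, the calculation does not bear out the forecaster's guess that the product would lie above the reactants. For the way back it gives a reverse barrier in electronic energy at B3LYP-D3/TZVP in the gas phase (above the product as the data set optimised it on its own) that comes to 84.9 kcal/mol.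

The verdicts follow item by item. On the barrier: the blind forecast of 65.0 kcal/mol for the barrier in electronic energy at B3LYP-D3/TZVP in the gas phase (above the separate reactants, each as the data set optimised it on its own) lies 7.3 kcal/mol under the calculated value. On the new carbon-carbon bond: the blind forecast of 2.15 Å for C7-C2 at the transition state is 0.10 Å shorter than the calculated value and counts as a hit. On the new carbon-oxygen bond: the forecast of 1.95 Å for C9-O3 is 0.42 Å longer than the calculated value. On the position of the saddle point: the blind forecast that the transition state would be late does not hold: the transition state is central.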